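Which way round does `CC#CBr` add to `CCC/C=[S+]/[O-]`, and how high is the barrier each way?

Good question, and we can begin with the drawings before any energy comes in. In `CCC/[CH:2]=[S+:4]/[O-:3]`, C2 carries a propyl group and one hydrogen and is double-bonded to S4. S4 carries O3, with a formal positive charge on S4 and a formal negative charge on O3. C2 and O3 are the two outer atoms of this unit, with S4 in the middle. In `C[C:5]#[C:7]Br`, the triple bond joins C5, which bears a methyl group, to C7, which bears the bromine.

Each outer atom must now find one alkyne carbon, and that gives a fork with two branches. On the path named bromo-bearing carbon at carbon, `CCC/[CH:2]=[S+:4]/[O-:3].C[C:5]#[C:7]Br>>CCC[C@@H:2]1[S:4][O:3][C:5](C)=[C:7]1Br`, the bonds C2-C7 and O3-C5 form. On the path named bromo-bearing carbon at oxygen, `CCC/[CH:2]=[S+:4]/[O-:3].C[C:5]#[C:7]Br>>CCC[C@@H:2]1[S:4][O:3][C:7](Br)=[C:5]1C`, the bonds C2-C5 and O3-C7 form. Either way the new ring holds five atoms: C2, S4, O3, C5 and C7. In the ring of `CCC[C@@H:2]1[S:4][O:3][C:5](C)=[C:7]1Br` the bromine-bearing C7 is bonded to C2, and in the ring of `CCC[C@@H:2]1[S:4][O:3][C:7](Br)=[C:5]1C` it is bonded to O3.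

What would one expect from the structures alone? The forecaster reasoned that C2 would be the softer and more nucleophilic end of the dipole and that O3 would be the harder end. It reasoned that the bromine would draw density from C7 by induction and that its lone pairs would push density onto C5. The forecaster judged that C7 would then be the more electrophilic alkyne carbon and C5 the more electron-rich one. The best match should pair C2 with C7 and O3 with C5. The reverse pairing should be a mismatch that would raise the transition state. The forecaster expected that the bromo-bearing carbon at carbon path would have the lower barrier, and it guessed a size for the gap.

The level is ωB97M-V/def2-TZVP//B3LYP-D3(BJ)/def2-SVP in the gas phase and the energies are given in electronic energy, unless something else is named; a barrier is counted from the separated molecules. On the pairing of the two ends, the blind forecast that the bromo-bearing carbon at carbon path would have the lower barrier holds: the barrier in electronic energy above the separated molecules at ωB97M-V/def2-TZVP//B3LYP-D3(BJ)/def2-SVP in the gas phase on the bromo-bearing carbon at carbon path, 19.9 kcal/mol, is lower than that on the bromo-bearing carbon at oxygen path, 23.8 kcal/mol. The blind forecast of 2.5 kcal/mol for the gap by which the bromo-bearing carbon at carbon path would lie below the other, both barriers taken in electronic energy above the separated molecules at ωB97M-V/def2-TZVP//B3LYP-D3(BJ)/def2-SVP in the gas phase, came out 1.4 kcal/mol too small, which counts as a hit.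

The calculation has it that the barrier in electronic energy above the separated molecules at ωB97M-V/def2-TZVP//B3LYP-D3(BJ)/def2-SVP in the gas phase of the bromo-bearing carbon at carbon path lies 3.9 kcal/mol below that of the bromo-bearing carbon at oxygen path. The bromo-bearing carbon at carbon path is favoured over the bromo-bearing carbon at oxygen path, of the paths computed.

How far along is each path at its saddle point? The bond orders are of Wiberg's kind, in the IAO basis and the charges are IAO charges, at B3LYP-D3(BJ)/def2-SVP. The transition state is early in both paths. For the new bonds, C2-C7 stands at 31% of its change in bond order at the transition state of the bromo-bearing carbon at carbon path, and O3-C5 stands at 24% of its change in bond order. The other path has its own pair: C2-C5 stands at 31% of its change in bond order at the transition state of the bromo-bearing carbon at oxygen path, and O3-C7 stands at 27% of its change in bond order.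

What do the outer atoms carry at these two saddle points? The charge on C2 at the transition state of the bromo-bearing carbon at oxygen path, -0.28 e, and that at the transition state of the bromo-bearing carbon at carbon path, -0.26 e, are about the same. The charge on O3 at the transition state of the bromo-bearing carbon at carbon path, -0.72 e, is more negative than that at the transition state of the bromo-bearing carbon at oxygen path, -0.69 e. The alkyne carbons come next, and the calculation has C7 with a charge of -0.25 e at the transition state of the bromo-bearing carbon at carbon path and C5 with a charge of 0.06 e. On the other path it has C7 with a charge of -0.12 e at the transition state of the bromo-bearing carbon at oxygen path and C5 with a charge of -0.09 e.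

A second pair of barriers can stand beside the first. The barrier in electronic energy above the separated molecules at B3LYP-D3(BJ)/def2-SVP in the gas phase on the bromo-bearing carbon at oxygen path, 14.3 kcal/mol, is higher than that on the bromo-bearing carbon at carbon path, 9.7 kcal/mol.

And the two products, once the rings are closed? The reaction energy in electronic energy between the separate, relaxed molecules of the two sides at ωB97M-V/def2-TZVP//B3LYP-D3(BJ)/def2-SVP in the gas phase on the bromo-bearing carbon at oxygen path, -55.2 kcal/mol, is higher than that on the bromo-bearing carbon at carbon path, -59.1 kcal/mol.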